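At the reactant end of the path, before any bond has started to change, the two molecules are separate, and the reaction as drawn runs `Cl[C:4]#[N+:7][O-:6].C[C:9](C)=[N:3]C(F)(F)F>>C[C:9]1(C)[O:6][N:7]=[C:4](Cl)[N:3]1C(F)(F)F`. The step drawn here, read from left to right, is a 1,3-dipolar cycloaddition of a nitrile oxide to an imine.

The nitrile oxide, `Cl[C:4]#[N+:7][O-:6]`, is an unbranched chain of four atoms: chlorine, C4, N7 and O6. C4 carries the chlorine and is joined to N7 by a triple bond. N7 bears a formal positive charge and O6 a formal negative charge, and the two are joined by a single bond. O6 and N7 carry no further group. The three atoms C4, N7 and O6 are the part of this molecule that enters the new ring, and the chlorine remains on C4 as a substituent.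

The imine, `C[C:9](C)=[N:3]C(F)(F)F`, has its double bond between N3 and C9. C9 bears two methyl groups and no hydrogen. N3 bears a trifluoromethyl group and no hydrogen. Each end of the double bond thus carries its own kind of substituent: two methyl groups at the carbon end, three fluorines one atom away from the nitrogen end.

Reading across the arrow, two bonds form, and each joins an end of the three-atom unit to an end of the imine double bond. C4-N3 forms between the chlorine-bearing carbon and the nitrogen with the trifluoromethyl group. O6-C9 forms between the oxygen and the carbon with the two methyl groups. No bond of either molecule breaks. C4-N7 drops to a double bond, and N3-C9 drops to a single bond. O6-N7 is drawn as a single bond on both sides of the arrow.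

The product, `C[C:9]1(C)[O:6][N:7]=[C:4](Cl)[N:3]1C(F)(F)F`, is a five-membered ring with the sequence C9, O6, N7, C4, N3, closing back to C9; it holds one oxygen, two nitrogens and two carbons. Its formal charges are gone from N7 and O6. C9 has four single bonds, to O6, N3 and the two methyl groups. N3 has three single bonds, to C4, C9 and the trifluoromethyl group. C4 has the chlorine, N3 and its double bond to N7.

How far have C4-N3 and O6-C9 come at the saddle point?

A bond's progress is the share made of its change in Wiberg bond order from end to end of the path; the energies, electronic, in the gas phase, at B3LYP-D3(BJ)/def2-SVP, count from the complex of the two partners. This step's barrier is 12.0 kcal/mol and its reaction energy -37.7 kcal/mol. The saddle point has C4-N3 at 2.12 Å (bond order 0.28) and O6-C9 at 2.30 Å (bond order 0.20). The 43 steps of its class, computed alike, have a median of 24% for how far the two forming bonds have come at the saddle point, and eight of ten lie between 20% and 27%; here it is 23% on the mean: this step lies inside that span. Up to a reaction energy of -33.2 kcal/mol, their median, these steps make up the more downhill half, with saddle points at a median of 23%; the other half at 25%: in this class the bonds have come less far at the saddle points of the more downhill steps; this step is of the more downhill half. Its class beside two others computed alike, in the order of their median reaction energies; each gives that median and the median of how far the bonds have come at the saddle points: an uncatalysed four-centre hydrosilylation of a carbonyl group, 44 steps: -36.5 kcal/mol, 42%; this step's class, 43 steps: -33.2 kcal/mol, 24%; a loss of carbon dioxide from a 4-alkylidene beta-lactone to an allene, 39 steps: -3.5 kcal/mol, 61%. Eight of ten or more of the steps of this step's class keep within 4 points of its median; allow for as much on a next step of the class; less far the more downhill that next step is.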